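From `C[C:8](=[O:2])[CH:4]=[C:7]=[O:9].C1C[C:6](=[O:5])C1>>C[C:8]1=[CH:4][C:7](=[O:9])[O:5][C:6]2(CCC2)[O:2]1` the forecaster inferred that O2, C8, C4 and C7 would act as one conjugated four-atom unit, and that the ring carbonyl group, C6 and O5, would add across the two ends of that unit. As drawn, from left to right, this step is a [4+2] cycloaddition of an alpha-oxoketene with a carbonyl compound to a 1,3-dioxin-4-one. Partner A is `C[C:8](=[O:2])[CH:4]=[C:7]=[O:9]`, which bears O2, C4, C7, C8 and O9, and partner B is `[O:5]=[C:6]1CCC1`, which bears O5 and C6.

In partner A, the carbon C8 carries O2 and a methyl group and is joined to C4, and C4 is joined to the ketene carbon C7, which carries O9. Partner B is a ketone in a four-membered ring, with C6 joined to O5. The drawn product `C[C:8]1=[CH:4][C:7](=[O:9])[O:5][C:6]2(CCC2)[O:2]1` holds a six-membered ring that shares one carbon with a four-membered ring. O2-C6 and C7-O5 are the two new bonds. C8-C4 rises to a double bond. O2-C8 drops to a single bond, C4-C7 drops to a single bond and C6-O5 drops to a single bond.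

The forecaster thought that C7 would be strongly electrophilic, with a cumulated oxygen on it and conjugation to the acetyl group. It reasoned that the lone pair of O5 would attack C7 readily, and that C7-O5 would be substantially formed at the transition state. The forecaster expected C6 to be electrophilic as well, but it expected O2 to be a weak nucleophile. It concluded that O2-C6 would still be long at that point. The forecaster thought that the ketene side would be very reactive. It argued that a bimolecular addition would pay a large entropic price, and that a simple ketone would be a less activated partner than an aldehyde. The forecaster concluded that the free energy of activation would have to balance an electronic barrier against that entropy cost. The forecaster judged that the transition state would be central, because one bond would be advanced while the other would still be open.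

In the calculation, the path has a single stage, and its saddle point has a single imaginary frequency of 168i cm-1. The optimised structure there has an O2-C6 distance of 2.22 Å at the transition state. The forecast of 2.15 Å for O2-C6 is 0.07 Å shorter than the calculated value and counts as a hit. Ring closure leaves an O2-C6 distance of 1.43 Å at the product end of the path. The other new bond stands at a C7-O5 distance of 1.92 Å at the transition state. Here, the forecast of 1.75 Å for C7-O5 is 0.17 Å shorter than the calculated value. The finished ring carries a C7-O5 distance of 1.38 Å at the product end of the path.

Distances alone leave open how much bonding is present at the saddle point. The bond orders are of Wiberg's kind, in the IAO basis and the charges are IAO charges, at B3LYP-D3(BJ)/def2-SVP. How far have the new bonds come? The structure has an O2-C6 bond order of 0.15 at the transition state and a C7-O5 bond order of 0.31. Within the old framework of the two molecules, the values are a C8-C4 bond order of 1.21, an O2-C8 bond order of 1.62 and a C4-C7 bond order of 1.44. The two remaining bonds show a C6-O5 bond order of 1.65 and a C7-O9 bond order of 2.00. Measured against the whole path, O2-C6 stands at 16% of its change in bond order, and C7-O5 stands at 32% of its change in bond order. The two forming bonds have made 24% of their change in bond order on average. The same geometry has a synchronicity of 0.67 at the transition state. As to the place of this structure on the path, the blind forecast that the transition state would be central does not hold: the saddle point is early.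

Between the two molecules, partner A has taken up 0.14 e of charge at the transition state, and partner B has given up 0.14 e of charge at the transition state. Among the frontier orbitals, the gap from the HOMO of partner B to the LUMO of partner A at B3LYP-D3(BJ)/def2-SVP, 5.1 eV, is smaller than the gap from the HOMO of partner A to the LUMO of partner B at B3LYP-D3(BJ)/def2-SVP, 6.3 eV.

What does it cost to reach this geometry? For the energies, what follows is free energy (low modes after Grimme, 1 atm) at M06-2X/def2-TZVP on geometries from B3LYP-D3(BJ)/def2-SVP in the gas phase wherever nothing else is named, with each barrier counted from the separated molecules. The electronic distortion energy of partner B at B3LYP-D3(BJ)/def2-SVP in the gas phase, 3.1 kcal/mol, is smaller than that of partner A, 16.0 kcal/mol. Against this stands an electronic interaction energy of -21.9 kcal/mol between the two distorted partners at the transition state at B3LYP-D3(BJ)/def2-SVP in the gas phase. The step as a whole comes out with a reaction energy of -11.7 kcal/mol in free energy (low modes after Grimme, 1 atm) between the separate, relaxed molecules of the two sides at M06-2X/def2-TZVP//B3LYP-D3(BJ)/def2-SVP in the gas phase. How high is the climb from the separated molecules? Keeping the structures of the saddle point and of the minima on both sides as B3LYP-D3(BJ)/def2-SVP gave them, the barrier in free energy (low modes after Grimme, 1 atm) above the separated molecules in the gas phase is 12.7 kcal/mol at B3LYP-D3(BJ)/def2-SVP, 19.4 kcal/mol at B3LYP/6-31G(d), 16.5 kcal/mol at PBE0-D3(BJ)/def2-TZVP, 20.2 kcal/mol at ωB97X-D/6-311+G(d,p) and 19.3 kcal/mol at M06-2X/def2-TZVP. The blind forecast of 21.0 kcal/mol for the barrier in free energy (low modes after Grimme, 1 atm) above the separated molecules at M06-2X/def2-TZVP//B3LYP-D3(BJ)/def2-SVP in the gas phase lies 1.7 kcal/mol over the calculated value and counts as a hit.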